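`O=[c:8]1[o:9][c:3](-c2ccc(-c3ncco3)cc2)[n:7][s:2]1`

What has to be known first? The structures come before any energy. The five-membered ring holds S2, C8, O9, C3 and N7. C8 carries the carbonyl oxygen and sits between S2 and O9. C3 sits between O9 and N7 and carries a benzene ring, which bears an oxazole at its para position. The step as drawn is `O=[c:8]1[o:9][c:3](-c2ccc(-c3ncco3)cc2)[n:7][s:2]1>>O=[C:8]=[O:9].c1coc(-c2ccc([C:3]#[N+:7][S-:2])cc2)n1`. The step drawn here, read from left to right, is a loss of carbon dioxide from a 1,3,4-oxathiazol-2-one to a nitrile sulfide. Two ring bonds must break, C3-O9 and S2-C8, and C8-O9 rises to a double bond in the carbon dioxide, while C3-N7 rises to a triple bond in the nitrile sulfide.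

What could be expected from this drawing alone? The forecaster reasoned that carbon dioxide was an extremely good departing fragment and that its formation should repay much of the cost of the broken bonds. The forecaster thought that delocalization across the ring and a synchronous break of both bonds would still exact a price. The aryl ring should conjugate with the developing nitrile sulfide and should ease both the barrier and the reaction energy. The forecaster judged the nitrile sulfide to be a high-energy, charge-separated species with a weak nitrogen-sulfur bond. Even with carbon dioxide formed the products should lie above the reactant in electronic energy.

A sceptic then asks which convention a number obeys. The level is ωB97M-V/def2-TZVP//B3LYP-D3(BJ)/def2-SVP in the gas phase and the energies are given in electronic energy, unless something else is named; a barrier is counted from the reactant at its lowest located minimum. How high is the saddle point? The calculation finds a barrier of 41.7 kcal/mol in electronic energy above the reactant at its lowest located minimum at ωB97M-V/def2-TZVP//B3LYP-D3(BJ)/def2-SVP in the gas phase. On that height, the blind forecast of 33.0 kcal/mol for the barrier in electronic energy above the reactant at its lowest located minimum at ωB97M-V/def2-TZVP//B3LYP-D3(BJ)/def2-SVP in the gas phase lies 8.7 kcal/mol under the calculated value.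

Is that the only figure worth quoting? Next on the ladder stands a barrier of 39.6 kcal/mol in electronic energy with zero-point energy above the reactant at its lowest located minimum at ωB97M-V/def2-TZVP//B3LYP-D3(BJ)/def2-SVP in the gas phase. Thermal terms then yield a barrier of 40.1 kcal/mol in enthalpy above the reactant at its lowest located minimum at ωB97M-V/def2-TZVP//B3LYP-D3(BJ)/def2-SVP in the gas phase.

The free energy of activation is the difference in free energy between the saddle point and the reactant from which the count starts. The harmonic treatment gives a barrier of 38.4 kcal/mol in free energy (harmonic, 1 atm) above the reactant at its lowest located minimum at ωB97M-V/def2-TZVP//B3LYP-D3(BJ)/def2-SVP in the gas phase. Separate handling of the low modes gives a barrier of 38.8 kcal/mol in free energy (low modes after Grimme, 1 atm) above the reactant at its lowest located minimum at ωB97M-V/def2-TZVP//B3LYP-D3(BJ)/def2-SVP in the gas phase. What of the standard state? The two remaining values are a barrier of 38.4 kcal/mol in free energy (harmonic, 1 M) above the reactant at its lowest located minimum at ωB97M-V/def2-TZVP//B3LYP-D3(BJ)/def2-SVP in the gas phase and a barrier of 38.8 kcal/mol in free energy (low modes after Grimme, 1 M) above the reactant at its lowest located minimum at ωB97M-V/def2-TZVP//B3LYP-D3(BJ)/def2-SVP in the gas phase.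

From where else could the count begin? The path's own end gives a barrier of 41.7 kcal/mol in electronic energy above the minimum at the reactant end of the path at ωB97M-V/def2-TZVP//B3LYP-D3(BJ)/def2-SVP in the gas phase.

Where does the step lead? The path has a reaction energy in electronic energy between the minima at the two ends of the path at ωB97M-V/def2-TZVP//B3LYP-D3(BJ)/def2-SVP in the gas phase that comes to 17.5 kcal/mol. The step also has a reaction energy in electronic energy between the minima at the two ends of the path at B3LYP-D3(BJ)/def2-SVP in the gas phase that comes to 8.3 kcal/mol. The calculation reports a reaction energy in electronic energy between the separate, relaxed molecules of the two sides at ωB97M-V/def2-TZVP//B3LYP-D3(BJ)/def2-SVP in the gas phase that comes to 22.0 kcal/mol. The blind forecast of 11.0 kcal/mol for the reaction energy in electronic energy between the separate, relaxed molecules of the two sides at ωB97M-V/def2-TZVP//B3LYP-D3(BJ)/def2-SVP in the gas phase lies 11.0 kcal/mol under the calculated value.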